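`[CH2:4]=[N+:5]=[N-:8].C/[CH:7]=[CH:2]/Sc1ccccc1`

The ring in which the bonds of this step change has five reacting atoms at the saddle point, C4, N5 and N8 from one molecule and C7 and C2 from the other, in the reaction as drawn: `[CH2:4]=[N+:5]=[N-:8].C/[CH:7]=[CH:2]/Sc1ccccc1>>C[C@H:7]1[CH2:4][N:5]=[N:8][C@@H:2]1Sc1ccccc1`. The chain of three atoms comes from the diazo compound `[CH2:4]=[N+:5]=[N-:8]`: C4 is a methylene end with two hydrogens, N5 is the central atom with a formal positive charge, and N8 is the terminal atom with a formal negative charge. The other two atoms come from the alkene `C/[CH:7]=[CH:2]/Sc1ccccc1`, whose double bond joins C7 and C2. As drawn, from left to right, this step is a 1,3-dipolar cycloaddition of a diazo compound to an alkene.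

C7 carries a methyl group and one hydrogen. C2 carries one hydrogen and a sulfur atom, and that sulfur bears a phenyl ring. The two ends of the alkene therefore differ in their substituents. Neither nitrogen bears a substituent, and C4 bears hydrogens alone. Two bonds form: C4-C7 joins the methylene end to the carbon bearing the methyl group, and N8-C2 joins the terminal nitrogen to the carbon bearing sulfur. C4-N5 drops to a single bond. C7-C2 drops to a single bond. N5-N8 is drawn as a double bond on both sides of the arrow. The formal charges on N5 and N8 are gone in the product, which is drawn with no charge on any atom. That product, `C[C@H:7]1[CH2:4][N:5]=[N:8][C@@H:2]1Sc1ccccc1`, contains a five-membered ring of C7, C4, N5, N8 and C2. C4 is now a ring methylene between C7 and N5. The methyl group stays on C7, and the sulfur with its phenyl ring stays on C2, so the two substituted carbons stand adjacent in the ring. C2 has N8 as its other ring neighbour, and C7 has C4. Each of these two carbons keeps its one hydrogen and is drawn as a stereocentre in the product. The phenyl ring stands outside the reacting atoms, joined to C2 through sulfur, and none of its bonds appears among those that change.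

Energies are electronic, at B3LYP-D3(BJ)/def2-SVP in the gas phase, counted from the complex of the two partners; how far a bond has come means the share made of its change in Wiberg bond order between the path's two ends. This step's barrier is 21.2 kcal/mol and its reaction energy -25.4 kcal/mol. At the saddle point C4-C7 measures 2.16 Å (bond order 0.39) and N8-C2 measures 2.43 Å (bond order 0.26). There the two forming bonds have come 33% of their way on the mean; in its class, 657 steps computed alike, the median is 34% and eight of ten lie between 27% and 39%: this step lies inside that span. Of these steps the half with a reaction energy of -23.3 kcal/mol or under has its saddle points at a median of 32%, the other half at 37%: in this class the bonds have come less far at the saddle points of the more downhill steps; this step is of the more downhill half. Three classes computed alike, in the order of their median reaction energies, each with that median and with the median of how far the bonds have come at its saddle points: 274 steps of the kind a retro-Diels-Alder loss of dinitrogen from a 3,6-dihydropyridazine to a diene: -31.5 kcal/mol, 38%; this step's own class, 657 steps: -23.3 kcal/mol, 34%; 509 steps of the kind a Cope rearrangement: -2.0 kcal/mol, 49%. On a next step of this step's class allow for 7 points to either side of the class's median: eight of ten or more of its steps lie within that; less far the more downhill that next step is. For steps of this kind the more reliable ωB97M-V/def2-TZVP puts the reaction energy about 8 kcal/mol lower than B3LYP-D3(BJ)/def2-SVP does, which would make it about -33 kcal/mol for this step. At ωB97M-V/def2-TZVP the median reaction energy for this step's class would be about -31 kcal/mol in place of -23.3 kcal/mol.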